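`CC[N+:6](=[CH2:3])[O-:8].FC(F)(F)[C:9]#[C:7]C(F)(F)F`

We begin with what stays the same. Both reactions use the alkyne `FC(F)(F)[C:9]#[C:7]C(F)(F)F`, with a trifluoromethyl group on each end of its triple bond. Both also use the same reacting frame in the partner: a methylene carbon, C3, double-bonded to a positively charged N6, which also carries a negatively charged O8. In both reactions, two bonds form, C3-C9 and O8-C7. C3-N6 drops to a single bond, C9-C7 goes from triple to double, and the product holds a ring of five atoms: N6, C3, C9, C7 and O8.

Now for what differs. On the left of the board we write `[CH2:3]=[N+:6]([O-:8])CC`, where N6 carries an ethyl group, and on the right `[CH2:3]=[N+:6]([O-:8])c1ccccc1`, where N6 carries a phenyl group. N6 takes no new bond itself, but it stands directly next to C3 and O8, the two atoms that do. That leaves us with two questions. Does swapping this one group move the barrier, and in which direction? And what happens at each of the two new bonds?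

For the energies, the level is ωB97M-V/def2-TZVP//B3LYP-D3(BJ)/def2-SVP in the gas phase and the energies are given in electronic energy, unless something else is named; a barrier is counted from the complex of the two partners. Turning to the barrier itself, from the ethyl member to the phenyl member the barrier in electronic energy above the complex of the two partners at ωB97M-V/def2-TZVP//B3LYP-D3(BJ)/def2-SVP in the gas phase goes down by 1.9 kcal/mol, from 8.4 kcal/mol to 6.5 kcal/mol.

Next we look at each member's saddle point. By bond order is meant the Wiberg bond order in the IAO basis, at B3LYP-D3(BJ)/def2-SVP.

We start at the carbon end, where the methylene carbon meets the alkyne. In the calculation, C3-C9 at the transition state of the phenyl member, 2.29 Å, is longer than that bond at the transition state of the ethyl member, 2.25 Å. Then we move to the oxygen end, where O8 meets C7: O8-C7 at the transition state of the ethyl member, 2.06 Å, is shorter than that bond at the transition state of the phenyl member, 2.12 Å.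

How far has each new bond come within its own member? Here C3-C9 and O8-C7 are about equally far along at the transition state of the ethyl member. At the transition state of the phenyl member, C3-C9 and O8-C7 are about equally far along. Across the pair, the two members are about the same in the share of its change in bond order that C3-C9 has made and the share of its change in bond order that O8-C7 has made, all at the transition state.

Where on the path does the saddle point lie? The transition state is early in both members.

And where does each step end? We draw the closed rings, `CCN1CC(C(F)(F)F)=C(C(F)(F)F)O1` on the left and `FC(F)(F)C1=C(C(F)(F)F)ON(c2ccccc2)C1` on the right. For these two rings, the reaction energy in electronic energy between the minima at the two ends of the path at ωB97M-V/def2-TZVP//B3LYP-D3(BJ)/def2-SVP in the gas phase for the ethyl member, -51.6 kcal/mol, is higher than that for the phenyl member, -54.1 kcal/mol.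

One pair of barriers remains for the board. The ethyl member has a barrier of 6.3 kcal/mol in electronic energy above the complex of the two partners at B3LYP-D3(BJ)/def2-SVP in the gas phase for the ethyl member. The phenyl member has a barrier of 4.4 kcal/mol in electronic energy above the complex of the two partners at B3LYP-D3(BJ)/def2-SVP in the gas phase for the phenyl member.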